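In `COC(OC)[CH:2]=[O+:1][BH3-:3]>>COC(OC)[CH2:2][O:1][BH2:3]`, the carbonyl carbon C2 carries one hydrogen and a dimethoxymethyl group, whose acetal carbon bears two methoxy groups, and the carbonyl oxygen O1 is bonded to the boron atom B3. The step drawn here, read from left to right, is a hydride shift from boron to carbon in the Lewis adduct of a borane and a carbonyl compound. The reactant is the adduct of dimethoxyacetaldehyde with borane: O1 has a formal positive charge, B3 has a formal negative charge, and B3 holds three hydrogens, among them H3. H3 passes from B3 to C2: the B3-H3 bond breaks and the H3-C2 bond forms. The C2-O1 double bond drops to a single bond. The product is a neutral alkoxyborane: C2 is a methylene carbon bonded to O1 and the acetal carbon, and B3 holds two hydrogens and O1.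

All barriers rest on electronic energies from B3LYP-D3(BJ)/def2-SVP; every structure stays as optimised in the gas phase; a solvent model changes the energy alone; barriers are heights above the reactant at its lowest located minimum. For this step a barrier of 15.7 kcal/mol in the gas phase stands beside one of 17.4 kcal/mol in a conductor-like polarizable continuum model of toluene; that makes a shift of +1.7 kcal/mol. Looking at all 257 counted steps of this class, the same change of medium shifts the barrier by +1.5 kcal/mol in the median, and by +1.1 kcal/mol to +1.9 kcal/mol in eight of ten; this step is one of the counted; it lies within that span. Where a further step of this class comes in, its barrier in the gas phase plus 1.5 kcal/mol stands for the one in the conductor-like model of toluene, the margin being 0.4 kcal/mol, the span's greatest distance from the median; no error of a continuum model is in that margin, only the spread of the shift. This step's barrier by the rule is 15.7 kcal/mol plus 1.5 kcal/mol, which is 17.2 kcal/mol, while the conductor-like model of toluene gives 17.4 kcal/mol, and that leaves 0.2 kcal/mol, inside the margin; without the 1.5 kcal/mol of the rule the gap is 1.7 kcal/mol.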